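Which atoms join in this step, and what does the calculation make of it?

Look at the groups around the reacting atoms in the step as drawn: `C[C:2]1=[CH:9][CH:1]=[CH:8]C1.N#C[C:4]#[C:3]C#N>>C[C@@:2]12C[C@@H:8]([CH:1]=[CH:9]1)[C:3](C#N)=[C:4]2C#N`. The step drawn here, read from left to right, is a Diels-Alder reaction with an alkyne as the dienophile. C2 carries a methyl group and a ring methylene, and C8 carries a hydrogen and that same methylene. C3 and C4 each carry one cyano group.

On the left stand two molecules. The diene is a five-membered carbon ring, with the double bonds C2-C9 and C1-C8 joined through the single bond C9-C1. The alkyne has its triple bond between C3 and C4, flanked by the two cyano groups.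

On the right stands one molecule with two rings. Two new bonds appear in it: C2-C4 forms, and C8-C3 forms. C2-C9 and C1-C8 each drop to a single bond, C9-C1 rises to a double bond, and C4-C3 drops to a double bond. A six-membered ring runs through C2, C9, C1, C8, C3 and C4, and the methylene links C2 and C8 across that ring. C2 is bonded to four carbons in the product: the methyl carbon, the methylene, C9 and C4.

One set of geometries, optimised at B3LYP-D3(BJ)/def2-SVP, serves both levels; electronic energies in the gas phase are used throughout; reaction energies are differences between the separate, relaxed molecules of the two sides. This step's reaction energy is -40.1 kcal/mol at B3LYP-D3(BJ)/def2-SVP and -35.3 kcal/mol at B3LYP-D3(BJ)/def2-TZVP: the reaction energy shifts by +4.8 kcal/mol. For this class (121 counted steps), the median shift is +5.7 kcal/mol, with eight of ten between +4.9 kcal/mol and +8.3 kcal/mol; this step is among those counted and lies under that span. As to a further step of the class, add 5.7 kcal/mol to its reaction energy at B3LYP-D3(BJ)/def2-SVP to estimate the one at B3LYP-D3(BJ)/def2-TZVP, usually to within 2.6 kcal/mol (how far that span reaches from its median); the margin tells how well the one level can stand in for the other in this class, not how accurate either is. For this step the rule yields -40.1 kcal/mol plus 5.7 kcal/mol, that is -34.4 kcal/mol; the value computed at B3LYP-D3(BJ)/def2-TZVP is -35.3 kcal/mol; the difference, 0.9 kcal/mol, is inside the margin; a step beyond the span's end nearer the median can still lie inside the margin, which is the span's longer side.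

How often such an estimate holds was counted on some computed cases of the class; for further cases it may hold less often.

B3LYP-D3(BJ)/def2-TZVP puts this step's reaction energy too high: on the same geometries ωB97M-V/def2-TZVP gives -45.6 kcal/mol.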